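The bonds that have to be made and broken are named by the atom labels of the reaction as drawn: `[CH:3]#[N+:5][NH-:6].COC(=O)[CH:8]=[C:7](C)C>>COC(=O)[C@@H:8]1[NH:6][N:5]=[CH:3][C:7]1(C)C`. As drawn, from left to right, this step is a 1,3-dipolar cycloaddition of a nitrile imine to an alkene. Two bonds form, C3-C7 and N6-C8, and no bond between the labelled atoms breaks outright. C3-N5 is a triple bond in the reactant and a double bond in the product, and C7-C8 drops to a single bond. N5-N6 is drawn as a single bond on both sides. The nitrile imine `[CH:3]#[N+:5][NH-:6]` is a chain of three heavy atoms, C3, N5 and N6, with one hydrogen on C3 and one on N6. As drawn, the formal positive charge stands on N5 and the formal negative charge on N6. The alkene `COC(=O)[CH:8]=[C:7](C)C` has two different ends. C8 bears one hydrogen and the methyl ester group, attached through its carbonyl carbon; C7 bears two methyl groups and no hydrogen. The step as drawn joins the carbon end of the chain, C3, to the dimethylated alkene carbon C7, and the nitrogen end, N6, to the ester-bearing carbon C8. The atoms of the ester group carry no labels and stay as they are. The product `COC(=O)[C@@H:8]1[NH:6][N:5]=[CH:3][C:7]1(C)C` has a new five-membered ring, closed through C3, N5, N6, C8 and C7, and no formal charges remain. In that ring C3 and N6 each keep their hydrogen, C7 is a quaternary carbon with both methyl groups, and C8 holds the ester group and its hydrogen as a stereocentre of the configuration drawn. Gas phase, electronic energies, barriers from the separated molecules; the geometries come from B3LYP-D3(BJ)/def2-SVP. The barrier of this step: 4.9 kcal/mol at B3LYP-D3(BJ)/def2-SVP; 7.6 kcal/mol at B3LYP-D3(BJ)/def2-TZVP; the move, +2.7 kcal/mol. For that change the class's median is +2.6 kcal/mol over 173 steps computed alike; eight of ten lie between +2.1 kcal/mol and +3.9 kcal/mol; this step lies inside that span. What to allow for on a next step of this class computed alike: 1.3 kcal/mol around the barrier at B3LYP-D3(BJ)/def2-SVP with the class's median added, as in eight of ten or more of these steps. On this step itself 4.9 kcal/mol with the median added gives 7.5 kcal/mol, 0.1 kcal/mol from the 7.6 kcal/mol at B3LYP-D3(BJ)/def2-TZVP: within that allowance; taken as it is, the barrier at B3LYP-D3(BJ)/def2-SVP misses that at B3LYP-D3(BJ)/def2-TZVP by 2.7 kcal/mol; this step is one of the 173 steps counted.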